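Both paths we look at today start from the very same pair of molecules, `FC(F)[C:1]#[N+:9][S-:3]` and `C[C:6](C)=[N:8]C(F)(F)F`, and all that differs between them is which atom meets which. Read the structures with me. In the sulfur-bearing molecule, C1 carries a difluoromethyl group and a triple bond to N9, N9 bears the formal plus, and S3, bonded to N9, bears the formal minus. You are looking at a three-atom dipole with C1 and S3 as its two ends. In its partner, C6 carries two methyl groups and a double bond to N8, and N8 carries a trifluoromethyl group. What can happen here? Each end of the dipole takes one end of the double bond, and two bonds form. Whichever way it goes, the product is a five-membered ring. How many ways are there to pair the ends? Two.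

Take the one pairing. The carbon to dipole carbon path: this way round is one of two ways in which these two partners could add; calculation alone does not settle which way such partners take in an experiment. Its drawing is `FC(F)[C:1]#[N+:9][S-:3].C[C:6](C)=[N:8]C(F)(F)F>>C[C:6]1(C)[C:1](C(F)F)=[N:9][S:3][N:8]1C(F)(F)F`. Here C1-C6 forms and S3-N8 forms, C1-N9 drops to a double bond and C6-N8 drops to a single bond. The ring runs from C6 through C1, N9, S3 and N8 back to C6.

Now the other pairing, the carbon to dipole sulfur path: `FC(F)[C:1]#[N+:9][S-:3].C[C:6](C)=[N:8]C(F)(F)F>>C[C:6]1(C)[S:3][N:9]=[C:1](C(F)F)[N:8]1C(F)(F)F`. Here C1-N8 forms and S3-C6 forms, C1-N9 again drops to a double bond and N8-C6 drops to a single bond. This ring runs from C6 through S3, N9, C1 and N8 back to C6. Compare the two drawings: S3 is bonded to N9 and N8 in the one product, and to N9 and C6 in the other.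

Here are the open questions. How far have the new bonds come at each transition state? How high is each barrier? And what differs between the two transition states at the reacting atoms?

Before we measure bond change, a word on the yardstick: bond orders are Wiberg bond orders in the IAO basis and charges are IAO charges, at B3LYP-D3(BJ)/def2-SVP. Follow the carbon to dipole carbon path to its saddle point. How far have C1-C6 and S3-N8 come? The two forming bonds have made 33% of their change in bond order on average at the transition state of the carbon to dipole carbon path. Now ask the same of the carbon to dipole sulfur path, with C1-N8 and S3-C6 as the new bonds. The two forming bonds have made 27% of their change in bond order on average at the transition state of the carbon to dipole sulfur path. Where on the path do these saddle points stand? The transition state is early in both paths.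

Then we come to the energies, and you need the convention. The level here is ωB97M-V/def2-TZVP//B3LYP-D3(BJ)/def2-SVP in the gas phase and the kind of energy electronic energy, save where another is named; a barrier is measured from the separated molecules. How high is each barrier? Going from the carbon to dipole sulfur path to the carbon to dipole carbon path raises the barrier in electronic energy above the separated molecules at ωB97M-V/def2-TZVP//B3LYP-D3(BJ)/def2-SVP in the gas phase by 10.1 kcal/mol, from 3.1 kcal/mol to 13.2 kcal/mol. What is the verdict on the two paths? The carbon to dipole sulfur path is favoured over the carbon to dipole carbon path, of the paths computed. And what of the far side of each saddle point, the relaxed products? The reaction energy in electronic energy between the separate, relaxed molecules of the two sides at ωB97M-V/def2-TZVP//B3LYP-D3(BJ)/def2-SVP in the gas phase on the carbon to dipole carbon path, -41.5 kcal/mol, is higher than that on the carbon to dipole sulfur path, -47.5 kcal/mol. A further pair of barriers comes from the method behind the geometries: the barrier in electronic energy above the separated molecules at B3LYP-D3(BJ)/def2-SVP in the gas phase on the carbon to dipole carbon path, 6.9 kcal/mol, is higher than that on the carbon to dipole sulfur path, -2.5 kcal/mol.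

Now you can ask what sets the two transition states apart, one question at a time. Do they differ in how evenly the new bonds come in? The synchronicity at the transition state of the carbon to dipole sulfur path, 0.86, and that at the transition state of the carbon to dipole carbon path, 0.84, are about the same. Then the charges, atom by atom. Begin at the carbon end of the dipole: the charge on C1 at the transition state of the carbon to dipole carbon path, 0.03 e, is more negative than that at the transition state of the carbon to dipole sulfur path, 0.11 e. What do the atoms of the double bond carry? One saddle point has C6 with a charge of 0.18 e at the transition state of the carbon to dipole carbon path alongside N8 with a charge of -0.36 e. The other carries C6 with a charge of 0.23 e at the transition state of the carbon to dipole sulfur path alongside N8 with a charge of -0.31 e. Now the sulfur end of the dipole: the charge on S3 at the transition state of the carbon to dipole sulfur path, -0.05 e, is more negative than that at the transition state of the carbon to dipole carbon path, 0.25 e. Does the charge on S3 go along with the barrier here? In this pair the lower barrier in electronic energy above the separated molecules at ωB97M-V/def2-TZVP//B3LYP-D3(BJ)/def2-SVP in the gas phase goes with the more negative charge on S3 at the transition state.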